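Read the groups off the drawing with me, `CC(C)(C)[C@H:2]1[CH:9]=[C:3](C(F)(F)F)[O:4]1>>CC(C)(C)/[CH:2]=[CH:9]/[C:3](C(F)(F)F)=[O:4]`: you find a tert-butyl group and one hydrogen on C2, one hydrogen on C9, and a trifluoromethyl group on C3. As drawn, from left to right, this step is a four-electron ring opening of a 2H-oxete. What is the molecule on the left? It is a four-membered ring of three carbons and one oxygen, with one carbon-carbon double bond inside the ring. And the molecule on the right? You have an open chain now, a ketone with a carbon-carbon double bond next to its carbonyl group. Which bond is gone? O4-C2 breaks, and with it the ring opens. Which bonds are new? No new pair of atoms is joined, but C9-C2 rises to a double bond, O4-C3 rises to a double bond, and C3-C9 drops to a single bond. O4 is bonded to two carbons on the left and to C3 alone on the right. Look at C2 as well: on the left it is a stereocentre, and on the right it is a doubly bonded carbon. The double bond C9-C2 is drawn trans, with the tert-butyl group and C3 on opposite sides. The geometries come from B3LYP-D3(BJ)/def2-SVP and stay the same at both levels; electronic energies in the gas phase are used throughout; by reaction energy is meant the difference between the reactant and the product, each at its lowest located minimum. This step's reaction energy is -26.8 kcal/mol at B3LYP-D3(BJ)/def2-SVP and -23.3 kcal/mol at ωB97M-V/def2-TZVP: a shift of +3.5 kcal/mol. In this class, with 319 steps counted, shifts run from +2.6 kcal/mol to +5.8 kcal/mol in eight cases of ten, with a median of +4.3 kcal/mol; this step, one of those counted, lies inside that span. For a further step of this class, its reaction energy at B3LYP-D3(BJ)/def2-SVP plus 4.3 kcal/mol stands for the one at ωB97M-V/def2-TZVP, allowing 1.7 kcal/mol, that span's farthest reach from its median; the margin is on the shift between the two levels alone, not on how accurate either level is. Worked on this step, -26.8 kcal/mol plus 4.3 kcal/mol makes -22.5 kcal/mol; at ωB97M-V/def2-TZVP the calculation gives -23.3 kcal/mol, 0.8 kcal/mol away, inside the margin.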